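Which bonds have to be made and broken between the labelled atoms? They are read from the reaction as drawn, `CC(=O)c1ccc([C:4]2=[CH:10][C:3](=[O:6])[C:9](=[O:5])[N:1]2C)cc1>>CC(=O)c1ccc(/[C:4]([CH:10]=[C:3]=[O:6])=[N:1]\C)cc1.[C-:9]#[O+:5]`.

The step drawn here, read from left to right, is a loss of carbon monoxide from a pyrrole-2,3-dione to an imidoylketene.

What is the starting molecule? The reactant `CC(=O)c1ccc([C:4]2=[CH:10][C:3](=[O:6])[C:9](=[O:5])[N:1]2C)cc1` is a five-membered ring of one nitrogen and four carbons. N1 bears a methyl group and is bonded to C4 and to C9. C4 bears a phenyl ring with an acetyl group para to C4, and it is drawn with a double bond to C10, which bears one hydrogen. C3 and C9 are neighbouring carbonyl carbons of the ring, with O6 on C3 and O5 on C9, and C9 is the carbon bonded to N1.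

Which bonds are lost? N1-C9 breaks and C9-C3 breaks. These two bonds join C9 to the rest of the ring, and C9 leaves with O5. No bond forms between atoms that are apart in the reactant.

What is new in the products? In `C/[N:1]=[C:4](/[CH:10]=[C:3]=[O:6])c1ccc(C(C)=O)cc1` the ring is open. N1-C4 rises to a double bond, and N1 now bears the methyl group and C4 alone. C10-C4 drops to a single bond, and C4 now bears the substituted phenyl ring, C10 and the doubly bonded N1. C3-C10 rises to a double bond, and C3 now carries two double bonds, one to C10 and one to O6, which make up the ketene end of the chain. The second product, `[C-:9]#[O+:5]`, is the carbon monoxide, drawn with a triple bond between C9 and O5, the formal negative charge on C9 and the formal positive charge on O5.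

Gas phase, electronic energies, barriers from the reactant at its lowest located minimum; the geometries come from B3LYP-D3(BJ)/def2-SVP. This step's barrier reads 45.2 kcal/mol at B3LYP-D3(BJ)/def2-SVP and 40.5 kcal/mol at B3LYP-D3(BJ)/def2-TZVP, a move by -4.7 kcal/mol. Eight of ten of the 125 steps of its class computed alike show a move between -5.6 kcal/mol and -4.6 kcal/mol, with a median of -5.1 kcal/mol: this step lies inside that span. What to allow for on a next step of this class computed alike: 0.5 kcal/mol around the barrier at B3LYP-D3(BJ)/def2-SVP with the class's median added, as in eight of ten or more of these steps. For this step the sum is 40.1 kcal/mol and the barrier at B3LYP-D3(BJ)/def2-TZVP 40.5 kcal/mol: 0.4 kcal/mol apart, within the allowance; taken as it is, the barrier at B3LYP-D3(BJ)/def2-SVP misses that at B3LYP-D3(BJ)/def2-TZVP by 4.7 kcal/mol; this step is one of the 125 steps counted.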